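Read as drawn, the step `C=C1C/[C:1]1=[N:3]/[CH:8]=O>>C=C1C[CH:1]1[N:3]=[C:8]=O` has a formyl group on N3 and a three-membered carbon ring around C1. Sorted by what happens to the bonds, this step stands with steps that start from one molecule, from two public data sets, recomputed at one level, in which likewise a carbon-hydrogen bond forms, a carbon-hydrogen bond breaks, a carbon-nitrogen single bond becomes a double bond and a carbon-nitrogen double bond becomes a single bond. Of a structure only the changing bonds, and which of them have an atom in common, decide on membership; 8 non-hydrogen atoms is the largest member's size.

What is the reactant? Its three-membered ring holds a carbon bearing an exocyclic methylene group, a ring methylene, and C1. Outside the ring, C1 has a double bond to N3, which makes the molecule an imine of the ring ketone type. N3 bears C8, the formyl carbon, which has a double bond to oxygen and carries H8. No atom has a formal charge.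

Which bonds change? C8-H8 breaks and C1-H8 forms: H8 passes between two carbons that are both bonded to N3. C1-N3 drops to a single bond, and C8-N3 rises to a double bond. At the saddle point the reacting atoms C1, N3, C8 and H8 form a ring of four atoms.

What does the product hold that is new? An isocyanate group stands on C1, which now bears the former H8. C8 has double bonds to N3 and to oxygen and carries no hydrogen.

Both barriers count from the minimum at the reactant end of the path, at B3LYP-D3(BJ)/def2-SVP in the gas phase, with geometries and harmonic frequencies of that level; in this class one molecule passes through the saddle point. A barrier with zero-point energy is the electronic barrier plus the change in the energy that vibrations retain at absolute zero. This step's barrier is 59.1 kcal/mol in electronic energy and 55.9 kcal/mol with zero-point energy: a correction of -3.2 kcal/mol. Counted over 46 of the class's steps, the correction has a median of -3.9 kcal/mol; the middle four fifths reach from -4.9 kcal/mol to -3.4 kcal/mol; the step told here lies over that range. With only the electronic barrier of a further step in hand: take off 3.9 kcal/mol, keep 1.0 kcal/mol as margin; at least four of five counted steps lay inside. Here: 59.1 kcal/mol less 3.9 kcal/mol leaves 55.2 kcal/mol, against 55.9 kcal/mol computed: 0.7 kcal/mol apart, inside the margin; the margin is the longer of that range's two sides from the median, so a step beyond the end nearer the median can still lie inside it.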